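Which bonds have to be made, which have to give up bond order, and between which labelled atoms? You can read all of that off the reaction as drawn: `C[C:6]#[N+:5][N-:9]c1ccccc1.C[C:2]#[C:7]C=O>>C[c:6]1[n:5][n:9](-c2ccccc2)[c:2](C)[c:7]1C=O`. The step drawn here, read from left to right, is a 1,3-dipolar cycloaddition of a nitrile imine to an alkyne.

Take the left side atom by atom. The nitrile imine `C[C:6]#[N+:5][N-:9]c1ccccc1` offers a chain of three reacting atoms: C6, N5 and N9. C6 carries a methyl group and is joined to N5 by a triple bond. N5 bears the formal positive charge and is bonded on to N9. N9 bears the formal negative charge and carries the phenyl ring. And the partner? It is `C[C:2]#[C:7]C=O`, an alkyne whose triple bond runs between C2 and C7. C2 carries a methyl group, and C7 carries the aldehyde group. Each end of that triple bond has one substituent, and the two substituents differ, so you have to look at which end goes where.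

Which atoms meet? C6 meets C7, and N9 meets C2. Those are the two new bonds, C6-C7 and N9-C2. How many bonds break outright? None. C6-N5 remains a link between those two atoms, and so does C7-C2, but in the product neither is drawn as a triple bond. N5 takes on no new bond.

What is new on the right? You now have a five-membered ring, closed by the two new bonds and holding two neighbouring nitrogens. In that ring C6 bears its methyl group, N9 its phenyl ring, C2 its methyl group and C7 its aldehyde group, while N5 bears no substituent. The two formal charges are gone.

The geometries come from B3LYP-D3(BJ)/def2-SVP; the barriers, electronic energies in the gas phase, count from the complex of the two partners. A complex of the two molecules lies 12.5 kcal/mol below them at B3LYP-D3(BJ)/def2-SVP, and the saddle point 1.3 kcal/mol below them: counted from the separated molecules the barrier would be negative, so the barriers here count from the complex. The depth of the complex is no sharp number here: in a double-zeta basis close partners borrow each other's basis functions, and that lowers both the complex and the transition state by a few kcal/mol against the separated molecules. 11.2 kcal/mol at B3LYP-D3(BJ)/def2-SVP, 11.9 kcal/mol at ωB97M-V/def2-TZVP: this step's barrier moves by +0.7 kcal/mol between the two. Eight of ten of the 153 steps of its class computed alike show a move between +0.7 kcal/mol and +2.9 kcal/mol, with a median of +1.8 kcal/mol: this step lies at the lower edge of that span. A next step of this class computed alike: its barrier at B3LYP-D3(BJ)/def2-SVP plus the class's median, give or take 1.1 kcal/mol, is what to expect at ωB97M-V/def2-TZVP: it held in eight of ten or more of these steps. This step's own sum, 13.0 kcal/mol, misses its barrier at ωB97M-V/def2-TZVP by 1.1 kcal/mol: within the allowance; taken as it is, the barrier at B3LYP-D3(BJ)/def2-SVP misses that at ωB97M-V/def2-TZVP by 0.7 kcal/mol; this step is one of the 153 steps counted.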